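Which ring of atoms holds the bonds that change in `N#CC[C:9](CC#N)=[S+:6][O-:4].FC(F)(F)[C:8]#[CH:5]>>N#CC[C:9]1(CC#N)[S:6][O:4][CH:5]=[C:8]1C(F)(F)F`?

The step drawn here, read from left to right, is a 1,3-dipolar cycloaddition of a sulfine (a thiocarbonyl oxide) to an alkyne.

Five atoms make up that ring: C9, S6 and O4 from the sulfine, and C8 and C5 from the alkyne. The sulfine supplies three of the five and the alkyne supplies two.

What are the molecules on the left side? One is the sulfine, in which C9 is double-bonded to S6, and O4 is joined to S6 by a single bond. S6 is drawn with a formal plus charge and O4 with a formal minus charge. The other is a terminal alkyne, with a triple bond between C8 and C5.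

What stands at the reacting atoms? C9 bears two cyanomethyl groups, each a methylene carbon linked to a cyano group. C8 bears a trifluoromethyl group and C5 a hydrogen. S6 and O4 carry no further group.

What is on the right side? One uncharged cyclic molecule, `N#CCC1(CC#N)SOC=C1C(F)(F)F`, stands there.

Which bonds are new in it? Two bonds form. C9-C8 links the sulfine's carbon to the alkyne carbon with the trifluoromethyl group. O4-C5 links the sulfine's oxygen to the alkyne carbon with the hydrogen.

Which bonds are gone? No bond breaks outright as drawn. C9-S6 drops to a single bond, and C8-C5 drops to a double bond.

The level is B3LYP-D3(BJ)/def2-SVP in the gas phase, for geometries and harmonic frequencies too; each reaction energy is the difference between the separate, relaxed molecules of the two sides: what the product side has, less what the reactant side has; the class is one in which two molecules become one.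

This step's reaction energy is -72.5 kcal/mol in electronic energy and -68.4 kcal/mol with zero-point energy: a correction of +4.1 kcal/mol.

Every vibration keeps some energy even at absolute zero, its zero-point energy; where two molecules join, part of their translation and rotation turns into new vibrations, which add to the product side's zero-point energy.

For the 22,029 computed steps of whatever class in which two molecules become one, the largest with 28 non-hydrogen atoms, the median of the corrections is +4.5 kcal/mol and four in five fall between +3.4 kcal/mol and +5.6 kcal/mol; so a step of no known class is estimated by its electronic reaction energy plus 4.5 kcal/mol, with 1.1 kcal/mol as the margin. That margin comes from the classes counted, most of them cycloadditions, and holds less often outside them.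

For the 679 steps counted in this class alone the correction has a median of +4.3 kcal/mol and spans +3.8 kcal/mol to +4.8 kcal/mol in four cases of five; the step told here stands inside that range.

The finer rule puts the reaction energy with zero-point energy of a further step of the class at its electronic reaction energy plus 4.3 kcal/mol, margin 0.5 kcal/mol, that range's farthest reach from its median; the two margins come from how far the corrections scatter; the error of the level itself is in neither.

On this step, by the count of molecules alone, -72.5 kcal/mol plus 4.5 kcal/mol gives -68.0 kcal/mol, 0.4 kcal/mol from the computed -68.4 kcal/mol: inside the count's margin of 1.1 kcal/mol.

By the class's rule the estimate is -72.5 kcal/mol plus 4.3 kcal/mol, or -68.2 kcal/mol: a gap of 0.2 kcal/mol to the computed -68.4 kcal/mol, inside that rule's margin of 0.5 kcal/mol; of the two the class's rule lands nearer. Oxidised sulfur needs a larger basis than def2-SVP. On the same geometries the more reliable ωB97M-V/def2-TZVP gives this step an electronic reaction energy of -59.6 kcal/mol.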